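`[CH:9]#[N+:5][NH-:7].C[C:2](C)=[CH:3]C1CCCC1`

Two methyl groups sit on C2 and a cyclopentyl ring sits on C3 in `[CH:9]#[N+:5][NH-:7].C[C:2](C)=[CH:3]C1CCCC1>>C[C:2]1(C)[CH:9]=[N:5][NH:7][C@@H:3]1C1CCCC1`. C2 and C3 are the two carbons of the double bond, and C3 also bears one hydrogen. In the other molecule, C9 bears one hydrogen and is triply bonded to N5, which carries the positive formal charge. N7 bears one hydrogen and the negative formal charge.

As drawn, from left to right, this step is a 1,3-dipolar cycloaddition of a nitrile imine to an alkene.

Here partner A is `[CH:9]#[N+:5][NH-:7]`, which bears N5, N7 and C9, and partner B is `C[C:2](C)=[CH:3]C1CCCC1`, which bears C2 and C3.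

Two bonds form, C9-C2 and N7-C3, and a ring of five atoms closes. C2-C3 drops to a single bond, and C9-N5 is drawn triple on the left and double on the right.

How close have the reacting atoms come at the transition state? The optimised structure has 2.27 Å for C9-C2 and 2.48 Å for N7-C3 at the transition state. The closed ring has a C9-C2 distance of 1.52 Å at the product end of the path and an N7-C3 distance of 1.47 Å.

How far has each bond changed by then? Here bond orders are Wiberg bond orders in the IAO basis and charges are IAO charges, at B3LYP-D3(BJ)/def2-SVP. In the calculation, C9-C2 has made 27% of its change in bond order at the transition state, and N7-C3 has made 21% of its change in bond order. Among the bonds already present, the saddle point has C9-N5 with a bond order of 2.11, C2-C3 with a bond order of 1.60 and N5-N7 with a bond order of 1.47.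

Where on the path does this point lie? The two forming bonds have made 24% of their change in bond order on average, and the saddle point is early.

Which pairing of frontier orbitals lies closer in energy? The gap from the HOMO of partner B to the LUMO of partner A at B3LYP-D3(BJ)/def2-SVP, 5.6 eV, is smaller than the gap from the HOMO of partner A to the LUMO of partner B at B3LYP-D3(BJ)/def2-SVP, 7.2 eV.

How high is the climb to the saddle point? Unless something else is named, an energy here is an electronic energy at ωB97M-V/def2-TZVP on geometries from B3LYP-D3(BJ)/def2-SVP in the gas phase and a barrier is counted from the complex of the two partners. The calculation gives a 15.9 kcal/mol barrier at ωB97M-V/def2-TZVP//B3LYP-D3(BJ)/def2-SVP in the gas phase, in electronic energy, above the complex of the two partners.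

What does it cost to bend each partner into shape? The electronic distortion energy of partner A at B3LYP-D3(BJ)/def2-SVP in the gas phase, 12.5 kcal/mol, is larger than that of partner B, 6.9 kcal/mol. Set against that cost stands an electronic interaction energy of -12.0 kcal/mol between the two distorted partners at the transition state at B3LYP-D3(BJ)/def2-SVP in the gas phase.

Does anything lie between the two ends of the path, and where does the step finish? The path has a single stage. The step ends with a reaction energy of -63.1 kcal/mol at ωB97M-V/def2-TZVP//B3LYP-D3(BJ)/def2-SVP in the gas phase, in electronic energy, between the minima at the two ends of the path.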